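`N1(c2c(C[C@@H]1C)c(ncn2)[O:7][CH:8]1[CH2:6][CH2:2][N:9]([C:5]([O:4]C(C)C)=O)[CH2:3][CH2:1]1)c1c(F)cc(S(=O)(C)=O)cc1`

The part that moves is the saturated ring running C2-C6-C8-C1-C3-N9, and here is the whole molecule: `N1(c2c(C[C@@H]1C)c(ncn2)[O:7][CH:8]1[CH2:6][CH2:2][N:9]([C:5]([O:4]C(C)C)=O)[CH2:3][CH2:1]1)c1c(F)cc(S(=O)(C)=O)cc1`. No bond forms or breaks: this is a piperidine ring moving out of its chair. N9 carries the carbamate carbon C5, which bears O4 with its isopropyl group, while C8 holds O7 and, through it, the fused heteroaryl system with its fluorinated aryl sulfone. Both energies and geometries are those of OrbMol v2, a neural network potential. The two minima are a chair and a twist-boat, and in the chair, O7 on C8 is equatorial.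

The forecaster looked at the drawing alone and took the chair as a true low-energy start, with the aryloxy group on C8 clear of axial trouble. Leaving it meant eclipsing bonds along one side of the ring at a half-chair-like crest, then relaxing into the twist form, and a plain carbocycle of the same size served as the reference. The forecaster then weighed N9, held almost flat by its carbamate, and reasoned that the torsions about C2-N9 and C3-N9 were softer than those about a bond between carbons. A flattened nitrogen already suited the crest, so the barrier looked set to come in a little under the carbocyclic value. O7 was expected to go pseudo-equatorial in the twist form, avoiding a flagpole contact, while the fused heteroaryl group just rode along. The forecaster therefore placed the twist form slightly below its carbocyclic counterpart too.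

Gas-phase electronic energy is meant, measured from the starting minimum. From there the calculation found a 6.6 kcal/mol barrier. The path started from one starting conformer. On the barrier the forecaster said 9.8 kcal/mol, which is 3.2 kcal/mol too high. The end lies 3.2 kcal/mol above the start, and the path back runs over a return barrier of 3.4 kcal/mol. On end minus start the forecaster said 4.6 kcal/mol, which is 1.4 kcal/mol too high.

Now to the shape of the ring along the path. Every bond in the drawing stays in place throughout, the carbamate on N9 and the ether link at O7 included. The total pucker of the ring goes from 0.56 Å in the chair to 0.61 Å at the saddle point and to 0.79 Å in the twist-boat. The sum of the three bond angles at N9 reads 360° in the transition state, against about 360° in the chair and about 350° in the twist-boat. The potential aims to copy ωB97M-V/def2-TZVPD. At the saddle point the tilt about C5-N9, counted from flat, comes to about 5°. The opposite chair lies beyond this step and was not calculated.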